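`COC(OC)[C:7](C(OC)OC)=[O+:4][O-:6].[OH2:3]>>COC(OC)[C:7](C(OC)OC)([O:4][OH:6])[OH:3]`

`Fc1cccc([C:7](c2cccc(F)c2)=[O+:4][O-:6])c1.[OH2:3]>>Fc1cccc([C:7](c2cccc(F)c2)([O:4][OH:6])[OH:3])c1`

The two reactions shown share their class: either one, taken from left to right as drawn, is an addition of the O-H bond of a single water or alcohol molecule across a carbonyl oxide, computed in the gas phase.

The single change between the dimethoxymethyl member and the 3-fluorophenyl member is the group on C7, which carries two copies of it: two dimethoxymethyl groups in the one, two 3-fluorophenyl groups in the other. On the left-hand side of each reaction stand two separate molecules, the carbonyl oxide and water. In the carbonyl oxide, C7 is double-bonded to O4, O4 is singly bonded to O6, and the formal charges are plus on O4 and minus on O6. Water brings O3, with H3 bonded to it. On the right-hand side of each reaction stands one uncharged molecule. For both reactions, that molecule has two bonds that the left-hand side lacks: C7-O3, which places a hydroxyl group on C7, and O6-H3, which places a hydrogen on the terminal oxygen of the O4-O6 unit. The O3-H3 bond is gone, and C7-O4 drops to a single bond. The varied groups stand directly on C7, an atom whose bonds change, on both sides of each reaction. Each is attached to C7 through a carbon atom. In the dimethoxymethyl member, that carbon bears two methoxy groups. In the 3-fluorophenyl member, it belongs to a benzene ring, and the fluorine stands further off, meta to it.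

Gas phase and electronic energy are common to the four reaction energies; at neither level is a structure relaxed again: reactants and products stand as optimised at B3LYP-D3(BJ)/def2-SVP; a reaction energy is, for both members, the difference between the separate, relaxed molecules of the two sides, left-hand side subtracted from right-hand side; lower means more negative or less positive, and a lower member is named only where the two differ by more than 1.0 kcal/mol.

At B3LYP-D3(BJ)/def2-SVP the dimethoxymethyl member shows a reaction energy of -56.8 kcal/mol, the 3-fluorophenyl member one of -41.6 kcal/mol; the two differ by 15.2 kcal/mol, with the dimethoxymethyl member the lower.

Taken at ωB97M-V/def2-TZVP, the reaction energy is -54.3 kcal/mol in the dimethoxymethyl member's case and -43.8 kcal/mol in the 3-fluorophenyl member's: a difference of 10.5 kcal/mol, and the dimethoxymethyl member lies lower.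

The difference, the 3-fluorophenyl member's reaction energy less the dimethoxymethyl member's, is what a formal exchange would cost or give: the 3-fluorophenyl member's reaction forwards together with the dimethoxymethyl member's backwards.

From B3LYP-D3(BJ)/def2-SVP to ωB97M-V/def2-TZVP, +2.5 kcal/mol is the shift of the dimethoxymethyl member's reaction energy and -2.2 kcal/mol that of the 3-fluorophenyl member's; the difference was +15.2 kcal/mol and becomes +10.5 kcal/mol: a change of 4.7 kcal/mol.

From 95 reactions of this class 132 pairs were formed and counted: by size, reaction energies shift by 1.4 kcal/mol in the median and differences change by 1.2 kcal/mol; eight in ten differences change by no more than 1.9 kcal/mol; for the 87 pairs that can be ranked at B3LYP-D3(BJ)/def2-SVP, the ranking at ωB97M-V/def2-TZVP is the same in 73, reversed in 1 and too close to call in 13; this pair was itself counted.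

Looking ahead to the next pair of this class, carry the difference at B3LYP-D3(BJ)/def2-SVP over unchanged; eight times out of ten the difference at ωB97M-V/def2-TZVP lies within 1.9 kcal/mol of that; of the 87 ranked pairs the ranking survives in 73; one reaction energy alone shifts by 1.4 kcal/mol in the median, more than the 1.2 kcal/mol of a difference but short of double; the accuracy of either level is not what these counts test.

The rule, applied to this pair, misses by 4.7 kcal/mol, outside the 1.9 kcal/mol allowed; and the dimethoxymethyl member keeps the lower reaction energy from B3LYP-D3(BJ)/def2-SVP to ωB97M-V/def2-TZVP.

How often such an estimate holds was counted on some computed cases of the class; for further cases it may hold less often.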